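Start with the groups on the reacting atoms in `C[Si](C)(C)[C:6](=[CH2:8])[CH2:3][Se@@:9](C)=[O:5]>>C[Si](C)(C)[C:6]([CH2:8][O:5][Se:9]C)=[CH2:3]`: a trimethylsilyl group sits on C6, and a methyl group and an oxygen, O5, sit on the selenium, Se9. As drawn, from left to right, this step is a [2,3]-sigmatropic rearrangement of an allylic sulfoxide or selenoxide (the Mislow-Evans type).

What is the reactant, atom by atom? C6 carries the trimethylsilyl group, a double bond to the methylene end C8, and a single bond to a second methylene carbon, C3. C3 is joined to Se9, and Se9 is drawn with a double bond to O5 and with a defined configuration. C6 bears no hydrogen, while C8 and C3 bear two each.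

Which bonds change, then? Start at the oxygen. C8-O5 forms, and Se9-O5 drops to a single bond, so O5 in the product is a two-connected link between C8 and Se9. Now look at the other end of the chain. C3-Se9 breaks, so the selenium of the product bears just its methyl group and O5, and the configuration drawn at Se9 is gone. What happens between the three carbons? C6-C3 rises to a double bond and C8-C6 drops to a single bond, so C3 is now the methylene end of the alkene and C8 is a methylene carbon between C6 and O5.

And the trimethylsilyl group? It stands on C6 on both sides of the arrow, and no bond to it changes. How are the reacting atoms arranged at the saddle point? C8, C6, C3, Se9 and O5 form a ring of five atoms there.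

Electronic energies in the gas phase, barriers from the reactant at its lowest located minimum; both levels on geometries from B3LYP-D3(BJ)/def2-SVP. +1.0 kcal/mol: by so much this step's barrier moves from B3LYP-D3(BJ)/def2-SVP, 13.0 kcal/mol, to B3LYP-D3(BJ)/def2-TZVP, 14.0 kcal/mol. The 99 steps of its class computed alike show +5.9 kcal/mol in the median for that change, eight of ten between +2.4 kcal/mol and +7.2 kcal/mol: this step lies under the lower end of that span. What to allow for on a next step of this class computed alike: 3.5 kcal/mol around the barrier at B3LYP-D3(BJ)/def2-SVP with the class's median added, as in eight of ten or more of these steps. For this step the sum did not come within the allowance: 18.9 kcal/mol, 4.9 kcal/mol from its barrier at B3LYP-D3(BJ)/def2-TZVP; with nothing added the two barriers lie 1.0 kcal/mol apart; this step is itself among the 99 steps counted.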